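The question: follow the step `C/[N:9]=[N+:4](\C)[N-:6]C(=O)C(F)(F)F.C/[CH:8]=[CH:5]/OC(F)(F)F>>C[N:9]1[N:4](C)[N:6](C(=O)C(F)(F)F)[C@H:5](OC(F)(F)F)[C@H:8]1C` along its path from the reactant end to the product end, and state which bonds change, where the transition state lies and how high the barrier is.

At the reactant end stand the two partners, the dipole `C/[N:9]=[N+:4](\C)[N-:6]C(=O)C(F)(F)F` and the alkene `C/[CH:8]=[CH:5]/OC(F)(F)F`. In the dipole the chain of nitrogens runs N9, N4, N6. N9 carries a methyl group and is joined to N4 by a double bond. N4, the middle atom, also carries a methyl group and bears the formal positive charge. N6 bears the formal negative charge and carries the trifluoroacetyl group. In the alkene, C8 and C5 are joined by the double bond; C8 carries a methyl group and C5 the trifluoromethoxy group, bonded through its oxygen.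

Reading across to the product `C[C@@H:8]1[C@@H:5](OC(F)(F)F)[N:6](C(=O)C(F)(F)F)[N:4](C)[N:9]1C`, two bonds form: N9-C8 and N6-C5. N9-N4 drops to a single bond, and C8-C5 drops to a single bond. The product is a ring of five atoms, three nitrogens in a row and two carbons. In that ring N9 and N4 each keep their methyl groups, N6 keeps the trifluoroacetyl group, C5 the trifluoromethoxy group and C8 its methyl group. The calculated path passes through an endo transition state. Endo and exo go by the alkene's methyl group here, and not by its ether group.

As drawn, from left to right, this step is a 1,3-dipolar cycloaddition of an azimine to an alkene.

By bond order is meant the Wiberg bond order in the IAO basis, by charge the IAO charge. Barriers are counted from the complex of the two partners; unless something else is named they are given in electronic energy, in the gas phase, at B3LYP-D3(BJ)/def2-SVP.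

To see where the atoms stand, take N9 with C8 and N6 with C5, the two pairs that the new bonds join. At 1% of the stretch of the path in which the bonds change the electronic energy at B3LYP-D3(BJ)/def2-SVP in the gas phase is 4.5 kcal/mol above the complex of the two partners, with N9-C8 at 2.66 Å (bond order 0.06), N6-C5 at 2.54 Å (0.06).

Where does the transition state lie on the path? The transition state comes at 51% of the stretch of the path in which the bonds change, and judged by how far the bond changes have come, the transition state is early.

How high does it stand? The calculation gives a barrier in electronic energy above the complex of the two partners at B3LYP-D3(BJ)/def2-SVP in the gas phase that comes to 13.8 kcal/mol. Beside it stands a barrier in electronic energy above the complex of the two partners at ωB97M-V/def2-TZVP//B3LYP-D3(BJ)/def2-SVP in the gas phase that comes to 20.5 kcal/mol. The path has a single stage.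

Beyond the transition state, the atoms to watch remain N9, C8, N6 and C5. At 75% of the stretch of the path in which the bonds change the electronic energy at B3LYP-D3(BJ)/def2-SVP in the gas phase is 2.2 kcal/mol above the complex of the two partners, with N9-C8 at 1.71 Å (bond order 0.82), N6-C5 at 1.88 Å (0.65).

At 75% of that stretch the path is not yet at its end: the energy there lies 31.8 kcal/mol above the minimum at the product end of the path. For the step as a whole there is a reaction energy in electronic energy between the minima at the two ends of the path at B3LYP-D3(BJ)/def2-SVP in the gas phase that comes to -29.6 kcal/mol.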